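`CC(C)C[C:6](C)(C)[c:8]1[n:4][o:2][c:7](=O)[o:9]1`

The bonds at stake are C6-N4, which has to be made, and C6-C8, N4-O2 and C7-O9, which have to be broken, in the reaction `CC(C)C[C:6](C)(C)[c:8]1[n:4][o:2][c:7](=O)[o:9]1>>CC(C)C[C:6](C)(C)[N:4]=[C:8]=[O:9].O=[C:7]=[O:2]`. As drawn, from left to right, this step is a loss of carbon dioxide from a dioxazolone to an isocyanate (the Lossen type). The reactant, `CC(C)C[C:6](C)(C)[c:8]1[n:4][o:2][c:7](=O)[o:9]1`, is built on a five-membered ring of two oxygens, one nitrogen and two carbons, with a carbonyl oxygen on one ring carbon and an alkyl group on the other. C8 is bonded to N4, O9 and C6; C7 is bonded to O2, O9 and the carbonyl oxygen; N4 and O2 are bonded to each other and carry no substituent. C6 bears two methyl groups and an isobutyl group, and it carries no hydrogen. The two products are the isocyanate `CC(C)C[C:6](C)(C)[N:4]=[C:8]=[O:9]` and carbon dioxide, `O=[C:7]=[O:2]`. C6 passes from C8 to N4: C6-C8 breaks, and the new bond C6-N4 forms. N4-O2 and C7-O9 break, and these two cuts open the ring into two fragments, one holding N4, C8 and O9, the other holding O2 and C7. In the isocyanate, C8-O9 rises to a double bond. In carbon dioxide, O2-C7 rises to a double bond. The comparison is of electronic energies in the gas phase; both levels are run on one set of geometries, from B3LYP-D3(BJ)/def2-SVP; each reaction energy is taken between the separate, relaxed molecules of the two sides. The reaction energy of this step is -40.3 kcal/mol at B3LYP-D3(BJ)/def2-SVP, -37.3 kcal/mol at ωB97M-V/def2-TZVP: a shift of +3.0 kcal/mol. For this class (256 counted steps), shifts run from +2.8 kcal/mol to +3.5 kcal/mol in eight cases of ten, with a median of +3.1 kcal/mol; this step is among those counted and lies inside that span. For a further step of this class, the class's rule gives its reaction energy at ωB97M-V/def2-TZVP as the one at B3LYP-D3(BJ)/def2-SVP plus 3.1 kcal/mol; the margin is 0.4 kcal/mol (how far the span above reaches from its median); it is the shift's spread that the margin measures: how near either level comes to the true value is another matter. Worked on this step, -40.3 kcal/mol plus 3.1 kcal/mol makes -37.2 kcal/mol, where ωB97M-V/def2-TZVP gives -37.3 kcal/mol; the difference, 0.1 kcal/mol, is inside the margin.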